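`[CH2:1]=[N+:4]=[N-:8].[CH2:5]=[S:2]`

One position varies here: the group on C5. I try four groups there: hydrogen, methyl, methoxymethyl and ethyl. Everything else stays put, and I start with what stays.

I write out the hydrogen member: `[CH2:1]=[N+:4]=[N-:8].[CH2:5]=[S:2]>>[CH2:1]1[N:4]=[N:8][CH2:5][S:2]1`. Two molecules come in. The first is `[CH2:1]=[N+:4]=[N-:8]`, the same in all four members. I read it as a chain of three atoms, C1, N4 and N8, with a formal plus on N4 and a formal minus on N8. The second is `[CH2:5]=[S:2]`, a unit of two atoms, C5 and S2, joined by a double bond. Three atoms and two atoms make five.

Now I pair the ends. C1 meets S2: C1-S2 forms. N8 meets C5: N8-C5 forms. That is two new bonds, one at each end of the chain. C1-N4 drops to a single bond. S2-C5 drops to a single bond. N4 and N8 stay joined to each other. The product as drawn is `C1N=NCS1`, a ring of five atoms with no formal charge. At the transition state the reacting atoms form a ring of five atoms, in all four members. That is the shared frame.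

Now the differences. They all sit in the second molecule. For the other three members it is `C[CH:5]=[S:2]`, `COC[CH:5]=[S:2]` and `CC[CH:5]=[S:2]`. The varied group stands directly on C5. C5 is itself a reacting atom: it takes the new bond to N8 and stays joined to S2. The chain of C1, N4 and N8 carries the same atoms in every member.

I sort the groups as drawn. Hydrogen stands alone: C5 then carries two hydrogens and no carbon group. The other three attach through a carbon and leave one hydrogen on C5. Methyl stops at that carbon. Ethyl and methoxymethyl both put a methylene on C5. Beyond that methylene, ethyl has a carbon and methoxymethyl has an oxygen.

Three questions now. How high is each barrier? How do the two new bonds stand at the transition state? Which quantity changes from member to member along with the barrier? I take them in that sequence.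

Barrier to begin with. What follows is electronic energy at ωB97M-V/def2-TZVP on geometries from B3LYP-D3(BJ)/def2-SVP in the gas phase wherever nothing else is named, with each barrier counted from the separated molecules. The calculation sets the four side by side, in rising order of the barrier in electronic energy above the separated molecules at ωB97M-V/def2-TZVP//B3LYP-D3(BJ)/def2-SVP in the gas phase: the hydrogen member, 0.2 kcal/mol; the methoxymethyl member, 2.2 kcal/mol; the methyl member, 3.7 kcal/mol, and the ethyl member, 4.0 kcal/mol, about the same. That leaves me with a range of 3.8 kcal/mol between the lowest and the highest value of the barrier in electronic energy above the separated molecules at ωB97M-V/def2-TZVP//B3LYP-D3(BJ)/def2-SVP in the gas phase in the series.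

Now I look inside the saddle points. By bond order is meant the Wiberg bond order in the IAO basis, by charge the IAO charge, at B3LYP-D3(BJ)/def2-SVP. The transition state is early in all four members. I take the two new bonds next, and I read their lengths. The optimised structures have C1-S2 at 2.48 Å and N8-C5 at 2.29 Å at the transition state of the hydrogen member and C1-S2 at 2.48 Å and N8-C5 at 2.26 Å at the transition state of the methyl member. Then come C1-S2 at 2.48 Å and N8-C5 at 2.28 Å at the transition state of the methoxymethyl member and C1-S2 at 2.47 Å and N8-C5 at 2.29 Å at the transition state of the ethyl member. Which of the two new bonds has come further? At the transition state of the hydrogen member, C1-S2 and N8-C5 are about equally far along, and C1-S2 and N8-C5 are about equally far along at the transition state of the methyl member. I check the remaining pair: at the transition state of the methoxymethyl member, C1-S2 and N8-C5 are about equally far along, and at the transition state of the ethyl member, C1-S2 and N8-C5 are about equally far along.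

C5 carries the group, and I ask next for the charge there. In rising order of the charge on C5 at the transition state: the hydrogen member, -0.40 e; the methoxymethyl member, -0.26 e; the ethyl member, -0.23 e, and the methyl member, -0.23 e, about the same. Does the charge on C5 go along with the barrier here?

Among the four members, in every pair that differs in both, the lower barrier in electronic energy above the separated molecules at ωB97M-V/def2-TZVP//B3LYP-D3(BJ)/def2-SVP in the gas phase goes with the more negative charge on C5 at the transition state.

Next I turn to S2, the atom joined to C5. In rising order of the charge on S2 at the transition state: the ethyl member, -0.09 e, and the methyl member, -0.09 e, and the methoxymethyl member, -0.08 e, about the same; the hydrogen member, -0.05 e.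

The final quantity belongs to the whole reaction, from the separate molecules to the ring. The calculation arrives at a reaction energy for the hydrogen member of -41.0 kcal/mol in electronic energy between the separate, relaxed molecules of the two sides at ωB97M-V/def2-TZVP//B3LYP-D3(BJ)/def2-SVP in the gas phase. Next comes a reaction energy for the methyl member of -37.8 kcal/mol in electronic energy between the separate, relaxed molecules of the two sides at ωB97M-V/def2-TZVP//B3LYP-D3(BJ)/def2-SVP in the gas phase. Then I have a reaction energy for the methoxymethyl member of -40.0 kcal/mol in electronic energy between the separate, relaxed molecules of the two sides at ωB97M-V/def2-TZVP//B3LYP-D3(BJ)/def2-SVP in the gas phase. Beside them stands a reaction energy for the ethyl member of -38.7 kcal/mol in electronic energy between the separate, relaxed molecules of the two sides at ωB97M-V/def2-TZVP//B3LYP-D3(BJ)/def2-SVP in the gas phase. Does the reaction energy go along with the barrier here?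

Among the four members, in every pair that differs in both, the lower barrier in electronic energy above the separated molecules at ωB97M-V/def2-TZVP//B3LYP-D3(BJ)/def2-SVP in the gas phase goes with the lower reaction energy between the separate, relaxed molecules of the two sides; in one further pair the barrier differs though the reaction energy does not.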